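`CC1(N)C[C:1](C)(N)[C:9]1=O.[OH2:3]`

The drawing has a ketone carbonyl at C9 and, right next to it, C1, a carbon that carries a methyl group and an amino group; the partner is one molecule of water: `CC1(N)C[C:1](C)(N)[C:9]1=O.[OH2:3]>>CC(N)(C[CH:1](C)N)[C:9](=O)[OH:3]`. The steps classed with this one are steps that start from two molecules, taken from a public data set and computed anew; they share one pattern of bonds with it: a carbon-hydrogen bond forms, a carbon-oxygen bond forms, a carbon-carbon bond breaks and a hydrogen-oxygen bond breaks. The class takes in which changing bonds share an atom and leaves out all else in a structure; in size the members go up to 10 non-hydrogen atoms.

The ketone is a cyclobutanone, its four-membered ring made up of C9, C1, a methylene carbon and a fourth carbon. The methylene carbon stands across the ring from C9. The fourth carbon, on the other side of C9, carries the same pair of groups as C1: one methyl group and one amino group. Neither carbon next to the carbonyl carries a hydrogen. Both amino groups are drawn neutral, and neither reactant carries a formal charge. In the water molecule, O3 is bonded to H3.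

Four bonds change in this one step. C1-C9 breaks, and the four-membered ring of the ketone opens. O3-H3 breaks. C9-O3 forms, placing the water oxygen on the carbonyl carbon. C1-H3 forms, placing the water hydrogen on C1. At the saddle point, C1, C9, O3 and H3 form a ring of four atoms.

What is new in the open-chain product is a carboxylic acid group at C9, with O3 as its hydroxyl oxygen, and a carbon-hydrogen bond at C1, which now bears the former H3, a methyl group, an amino group and the methylene carbon.

Both barriers count from the separated molecules, at B3LYP-D3(BJ)/def2-SVP in the gas phase, with geometries and harmonic frequencies of that level; in this class two molecules meet at the saddle point. The energy that vibrations keep at absolute zero, the zero-point energy, differs between starting point and saddle point: that difference is added to the electronic barrier. This step has an electronic barrier of 44.0 kcal/mol; with zero-point energy it stands at 43.9 kcal/mol: a correction of -0.1 kcal/mol. The class is counted over 66 steps: their median correction is -3.2 kcal/mol, and four in five of them fall between -4.1 kcal/mol and -1.3 kcal/mol; the step told here lies over that range. A margin of 1.9 kcal/mol around the electronic barrier less 3.2 kcal/mol took in at least four in five of these steps: keep it for a further step. The rule's answer for this step is 40.8 kcal/mol, the calculated barrier 43.9 kcal/mol; they part by 3.1 kcal/mol: outside the margin. On the same geometries the more reliable ωB97M-V/def2-TZVP gives this step an electronic barrier of 54.2 kcal/mol.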